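`CC(C)[C:1]1([C:5](=O)[N:9]=[N+:6]=[N-:4])CC1`

Three bonds have to be made or broken here: C1-N9 forms, C1-C5 breaks and N9-N6 breaks. Two further bonds stay in place and change order: C5-N9 rises to a double bond, and N6-N4 rises to a triple bond. The whole change, as drawn, is `CC(C)[C:1]1([C:5](=O)[N:9]=[N+:6]=[N-:4])CC1>>CC(C)[C:1]1([N:9]=[C:5]=O)CC1.[N:6]#[N:4]`.

The starting material is `CC(C)C1(C(=O)N=[N+]=[N-])CC1`; with its labels it is `CC(C)[C:1]1([C:5](=O)[N:9]=[N+:6]=[N-:4])CC1`. Think of it as a small building block with a three-carbon ring at its core. That ring has two methylene corners and one corner that carries two substituents. The substituted corner is C1. Besides the two ring methylene carbons, C1 is bonded to the methine carbon of an isopropyl group and to C5, the carbonyl carbon. C5 has its oxygen on a double bond, and its other neighbour is N9. N9 is the inner nitrogen of the azide chain, which runs from N9 through N6 to N4. As drawn, N6 carries the positive formal charge and N4 the negative one.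

Every atom of the starting material turns up in one of two products. The main product, the one a chemist goes on to use, is the isocyanate `CC(C)C1(N=C=O)CC1`, labelled `CC(C)[C:1]1([N:9]=[C:5]=O)CC1`. In it, N9 stands between C1 and C5, and the oxygen stays on C5, which is now the central carbon of the isocyanate group. The isopropyl group and both ring methylene carbons stay on C1. The ring comes through with its three carbons, and no hydrogen moves. The second product is dinitrogen, `[N:6]#[N:4]`, made up of N6 and N4 and carrying no formal charge.

This reaction's class has a card, which rests on 58 reactions of our own computing; each is, as drawn, a Curtius rearrangement, and has a path that joins its two ends; all of them start from an acyl azide in which a tertiary carbon shifts (Curtius). The level is ωB97M-V/def2-TZVP//B3LYP-D3(BJ)/def2-SVP in the gas phase, the energies are electronic, and a barrier counts from the minimum at the reactant end of the path. From 28.1 kcal/mol to 31.1 kcal/mol run the middle eight tenths of the card's barriers; the median of all is 29.3 kcal/mol. Tried on its own members, each left out in turn, the median of the others misses the calculated barrier by 1.0 kcal/mol on the mean; 95% of these estimates lie within two kcal/mol. For this reaction the estimate, the median of the other members, is 29.3 kcal/mol. The calculation gives a barrier of 30.4 kcal/mol. This barrier lies inside the span in which eight of ten of the card's barriers lie. The estimate missed by 1.1 kcal/mol, too low; that is about as large as the card's mean error of 1.0 kcal/mol. At the saddle point, for C1-N9 eight of ten of the card's reactions have 2.16 Å to 2.27 Å, the card estimates 2.23 Å, and the calculation gives 2.16 Å; for C1-C5 eight of ten of the card's reactions have 1.57 Å to 1.67 Å, the card estimates 1.63 Å, and the calculation gives 1.57 Å; for N9-N6 eight of ten of the card's reactions have 1.77 Å to 1.81 Å, the card estimates 1.79 Å, and the calculation gives 1.79 Å. Judged by how far the bond changes have come, the transition state is early.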